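The bonds to be made in `CCC(C)=[C:7]=[O:9].O=[C:2]=[CH:6]Br>>CC/C(C)=[C:7]1/[O:9][C:2](=O)[C@@H:6]1Br` are C6-C7 and C2-O9. C6-C2 drops to a single bond, and C7-O9 drops to a single bond. As drawn, from left to right, this step is a [2+2] cycloaddition of two ketenes to a 4-alkylidene beta-lactone (the diketene type).

The structures show what each molecule brings. `CCC(C)=[C:7]=[O:9]` carries an ethyl and a methyl group on the carbon double-bonded to C7, and `O=[C:2]=[CH:6]Br` carries bromine on C6. The drawn product `CC/C(C)=[C:7]1/[O:9][C:2](=O)[C@@H:6]1Br` has a four-membered ring of C7, O9, C2 and C6. In that ring, C7 and O9 come from one molecule, and C2 and C6 come from the other. Bromine stays on C6, C2 keeps its carbonyl oxygen, and C7 keeps its double bond to the carbon with the ethyl and methyl groups.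

The saddle point and the minima on both sides were optimised at B3LYP-D3(BJ)/def2-SVP, and every other level here is a single point on those geometries. How high is the saddle point at the level of the optimisation? What does each of the other levels give for this same saddle point? And by how much does each of those numbers stand apart from the one at the geometry's own level?

What follows is electronic energy at B3LYP-D3(BJ)/def2-SVP in the gas phase wherever nothing else is named, with each barrier counted from the separated molecules. The optimisation's own level yields a barrier in electronic energy above the separated molecules at B3LYP-D3(BJ)/def2-SVP in the gas phase that comes to 17.8 kcal/mol. The first single point gives a barrier in electronic energy above the separated molecules at M06-2X/def2-TZVP//B3LYP-D3(BJ)/def2-SVP in the gas phase that comes to 22.1 kcal/mol. Two further levels use one functional with two basis sets. The calculation finds a barrier in electronic energy above the separated molecules at ωB97X-D/def2-SVP//B3LYP-D3(BJ)/def2-SVP in the gas phase that comes to 21.4 kcal/mol with the first of these basis sets. The second basis set gives a barrier in electronic energy above the separated molecules at ωB97X-D/def2-TZVP//B3LYP-D3(BJ)/def2-SVP in the gas phase that comes to 22.4 kcal/mol.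

What, then, does the whole step from the two ketenes to the ring come to at each level? The geometry's own level yields a -36.5 kcal/mol reaction energy in electronic energy between the separate, relaxed molecules of the two sides at B3LYP-D3(BJ)/def2-SVP in the gas phase. The first single point gives a -34.5 kcal/mol reaction energy in electronic energy between the separate, relaxed molecules of the two sides at M06-2X/def2-TZVP//B3LYP-D3(BJ)/def2-SVP in the gas phase. The next one gives a -40.8 kcal/mol reaction energy in electronic energy between the separate, relaxed molecules of the two sides at ωB97X-D/def2-SVP//B3LYP-D3(BJ)/def2-SVP in the gas phase. The last one gives a -35.1 kcal/mol reaction energy in electronic energy between the separate, relaxed molecules of the two sides at ωB97X-D/def2-TZVP//B3LYP-D3(BJ)/def2-SVP in the gas phase.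

What remains is the distance of each single-point barrier from the barrier at the level of the optimisation, taken in the same order. For the first single point, going from B3LYP-D3(BJ)/def2-SVP to M06-2X/def2-TZVP//B3LYP-D3(BJ)/def2-SVP, in electronic energy in the gas phase, raises the barrier, counted from the separated molecules, by 4.4 kcal/mol. For the second, going from B3LYP-D3(BJ)/def2-SVP to ωB97X-D/def2-SVP//B3LYP-D3(BJ)/def2-SVP, in electronic energy in the gas phase, raises the barrier, counted from the separated molecules, by 3.6 kcal/mol. For the third, going from B3LYP-D3(BJ)/def2-SVP to ωB97X-D/def2-TZVP//B3LYP-D3(BJ)/def2-SVP, in electronic energy in the gas phase, raises the barrier, counted from the separated molecules, by 4.6 kcal/mol.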